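`CC(C)(C)O[C@@H:4](C)[C:6](=O)[N:5]=[N+:8]=[N-:1]>>CC(C)(C)O[C@@H:4](C)[N:5]=[C:6]=O.[N:8]#[N:1]`

`COC[C@H:4](C)[C:6](=O)[N:5]=[N+:8]=[N-:1]>>COC[C@H:4](C)[N:5]=[C:6]=O.[N:8]#[N:1]`

As drawn, from left to right, either reaction is a Curtius rearrangement.

The one change between the two structures is the group on C4: the tert-butoxy member carries a tert-butoxy group there, the methoxymethyl member a methoxymethyl group. In the tert-butoxy member the group is joined to C4 through its oxygen atom; in the methoxymethyl member it is joined through its methylene carbon, and the oxygen is bonded to that carbon. Each molecule is an acyl azide. C4 also bears a methyl group and a hydrogen and is bonded to the carbonyl carbon C6, and C6 is bonded to the azide chain N5, N8, N1, with the formal positive charge on N8 and the formal negative charge on N1. In both reactions C4-N5 forms, C4-C6 breaks and N5-N8 breaks. C6-N5, a single bond in the azide, is a double bond in the isocyanate product, and N8-N1, a double bond in the azide, is the triple bond of the other product, dinitrogen. The changed group sits directly on C4, an atom that gains one bond and loses another.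

Which barrier is the lower is said only for gaps over 1.0 kcal/mol; the geometries come from the gas phase for both media; for either member a barrier is the height above the reactant at its lowest located minimum; electronic energy and the level B3LYP-D3(BJ)/def2-SVP apply to every barrier here. The tert-butoxy member comes to a barrier of 33.6 kcal/mol in the gas phase, the methoxymethyl member to one of 35.7 kcal/mol; the tert-butoxy member's is the lower by 2.1 kcal/mol. In a conductor-like polarizable continuum model of toluene the calculation gives 33.1 kcal/mol for the tert-butoxy member and 34.9 kcal/mol for the methoxymethyl member, a gap of 1.8 kcal/mol with the tert-butoxy member as the lower. From the gas phase to the conductor-like model of toluene the tert-butoxy member's barrier moves by -0.5 kcal/mol and the methoxymethyl member's by -0.8 kcal/mol; the methoxymethyl member's barrier less the tert-butoxy member's makes a gap of +2.1 kcal/mol before the change and of +1.8 kcal/mol after, a move of 0.3 kcal/mol. Among 238 counted pairs that 183 reactions of the class form, the median size of a barrier's move is 0.8 kcal/mol, that of a gap's move 0.1 kcal/mol; 0.3 kcal/mol or less is the move of eight gaps in ten; where the gap is called in the gas phase, in 100 pairs, the order holds in the conductor-like model of toluene in 91, turns in none and is too close to call in 9; this pair is one of those counted. With a further pair of the class in view, the gap in the gas phase carries over to the conductor-like model of toluene as it is, within 0.3 kcal/mol in eight cases of ten; a barrier by itself moves by 0.8 kcal/mol in the median, at least twice as far as a gap (0.1 kcal/mol); these numbers leave aside how near the continuum model comes to the truth. Here the gap moves by 0.3 kcal/mol, which is within the allowance of 0.3 kcal/mol; and the order stands: the lower barrier is the tert-butoxy member's in the gas phase and in the conductor-like model of toluene.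

How often such an estimate holds was counted on some computed cases of the class; for further cases it may hold less often.

On the same geometries the more reliable ωB97M-V/def2-TZVP gives gas-phase barriers of 27.8 kcal/mol for the tert-butoxy member and 27.9 kcal/mol for the methoxymethyl member. By those values the two barriers are too close to rank. In toluene, by the same solvent shifts as above, they become 27.3 kcal/mol for the tert-butoxy member and 27.1 kcal/mol for the methoxymethyl member, so there the two barriers are too close to rank.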